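Look at the starting molecule, `C1CC1[C:8](/[CH:6]=[CH:2]\[CH:1]=[CH2:4])=[CH2:5]`, and read it as drawn. You have a chain of six labelled carbons carrying three double bonds. At one end sits the methylene C4, at the other the methylene C5. C8, the neighbour of C5, bears a cyclopropyl group; the remaining chain atoms C1, C2 and C6 each carry one hydrogen. The middle double bond is drawn cis.

Now the product, `C1CC1[C:8]1=[CH:6][CH:2]=[CH:1][CH2:4][CH2:5]1`. What is new? C4-C5 forms, and a six-membered ring appears in the drawing. C4-C1 drops to a single bond, and C8-C5 drops to a single bond. C2-C6 drops to a single bond as well. C1-C2 rises to a double bond, and C6-C8 rises to a double bond. The cyclopropyl ring is drawn the same on both sides.

What would you say with nothing but these drawings? The forecaster reasoned that the two methylene ends would rotate and join through one saddle point with no intermediate, so the path should run in a single stage. For the height of the climb, the forecaster argued that the gain of a new single bond would be offset by the loss of conjugation, and it reasoned that the cyclopropyl group might add slightly to the barrier. The forecaster thought that the ring product should be the more stable side, and it expected an early transition state on those grounds.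

Now walk along the path. Two conventions come in here: unless something else is named, an energy here is an electronic energy at B3LYP-D3(BJ)/def2-SVP in the gas phase, and a barrier is counted from the minimum at the reactant end of the path, and bond orders are Wiberg bond orders in the IAO basis and charges are IAO charges.

Keep your eye on the two methylene carbons and the gap between them. On the way up, at 24% of the stretch of the path in which the bonds change the electronic energy at B3LYP-D3(BJ)/def2-SVP in the gas phase is 14.6 kcal/mol above the minimum at the reactant end of the path, with C4-C5 at 2.56 Å (bond order 0.14).

Where is the top? In the calculation the summit of this path stands as a 20.6 kcal/mol barrier in electronic energy above the minimum at the reactant end of the path at B3LYP-D3(BJ)/def2-SVP in the gas phase. A single-point energy on the same geometries comes out as a 24.8 kcal/mol barrier in electronic energy above the minimum at the reactant end of the path at ωB97M-V/def2-TZVP//B3LYP-D3(BJ)/def2-SVP in the gas phase. As for the height, the blind forecast of 30.0 kcal/mol for the barrier in electronic energy above the minimum at the reactant end of the path at B3LYP-D3(BJ)/def2-SVP in the gas phase lies 9.4 kcal/mol over the calculated value.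

And where along the bond changes does that summit sit? The transition state lies at 48% of the stretch of the path in which the bonds change. On its position: the blind forecast that the transition state would be early does not hold: judged by how far the bond changes have come, the transition state is central.

Past the top, look again at the same pair of carbons. On the product side, at 76% of the stretch of the path in which the bonds change the electronic energy at B3LYP-D3(BJ)/def2-SVP in the gas phase is 8.8 kcal/mol above the minimum at the reactant end of the path, with C4-C5 at 1.93 Å (bond order 0.83).

One question is left: how many stages does the path have? The blind forecast that the path would run in one stage holds: the path has a single stage.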